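`C[C:6]#[N+:3][N-:7]/[CH:5]=[C:10](/C1OCCO1)[CH3:2]`

Bonds to make and break, H2-C6 and H2-C2, read straight off the drawing: `C[C:6]#[N+:3][N-:7]/[CH:5]=[C:10](/C1OCCO1)[CH3:2]>>C/[CH:6]=[N:3]/[N:7]=[CH:5]\[C:10](C1OCCO1)=[CH2:2]`. The step drawn here, read from left to right, is a [1,6] shift of hydrogen from a methyl group, cis to the dipole on the far carbon of the vinyl group, to the nitrile carbon of an N-vinyl nitrile imine, giving an azine. This shift is one of two rival steps of this nitrile imine, and this calculation does not show it to beat the other, ring closure to a 4H-pyrazole. The reactant holds the chain C6, N3, N7, drawn with a triple bond N3-C6, a positive formal charge on N3 and a negative one on N7. C6 carries a methyl group. N7 is bonded to C5, which bears one hydrogen and is double-bonded to C10. C10 carries two substituents: the methyl carbon C2, which holds H2, and a five-membered ring with two oxygen atoms, attached through the ring carbon between those oxygens. H2-C2 breaks and H2-C6 forms. N3-C6 drops to a double bond, C5-N7 rises to a double bond, C10-C5 drops to a single bond, and C2-C10 rises to a double bond. In the product C6 bears the former H2 beside its methyl group, C2 is a methylene end, and both formal charges are gone. Counted from the reactant at its lowest located minimum: electronic energies, gas phase, geometries from B3LYP-D3(BJ)/def2-SVP throughout. 25.7 kcal/mol at B3LYP-D3(BJ)/def2-SVP, 26.4 kcal/mol at ωB97M-V/def2-TZVP: this step's barrier moves by +0.7 kcal/mol between the two. The 99 steps of its class computed alike show +1.3 kcal/mol in the median for that change, eight of ten between -0.2 kcal/mol and +2.3 kcal/mol: this step lies inside that span. Here the allowance outweighs the class's median move, +1.3 kcal/mol; for a next step computed alike expect the barrier at ωB97M-V/def2-TZVP within 1.5 kcal/mol of its barrier at B3LYP-D3(BJ)/def2-SVP plus the class's median: it held in eight of ten or more of these steps. If nothing is added, this step's barrier at B3LYP-D3(BJ)/def2-SVP is 0.7 kcal/mol off the one at ωB97M-V/def2-TZVP; the median puts the sum at 27.0 kcal/mol, a distance of 0.6 kcal/mol: within the allowance. None of the 99 steps counted is this step.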